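How far along its path does the saddle point of this step lie, and does the step go with others of its class?

Let us start with the groups that sit on the reacting atoms, and for that we need the drawing: `C=C[N:4]=[N+:8]=[N-:1].C[C:7]#[C:5]c1cccnc1>>C=C[n:4]1[n:8][n:1][c:7](C)[c:5]1-c1cccnc1`. The step drawn here, read from left to right, is a 1,3-dipolar cycloaddition of an azide to an alkyne.

Take the azide first. Its three nitrogens form a chain, N4, N8, N1, with N8 in the middle. N4 is the end that carries a substituent, a vinyl group, so a carbon-carbon double bond stands directly next to a reacting atom. N1 is the bare end of the chain and bears no group at all. As drawn, N8 has a formal positive charge and N1 a formal negative charge.

Now the alkyne. Its two reacting carbons are C5 and C7, joined by the triple bond. C7 bears a methyl group. C5 bears a pyridine ring, attached through a ring carbon with one further ring carbon between it and the ring nitrogen. Each of the two alkyne carbons has exactly one substituent and no hydrogen.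

Next, the bonds. Two bonds form in this step: N4-C5 and N1-C7. Read that pairing with the groups in mind: the nitrogen with the vinyl group binds the carbon with the pyridine ring, and the bare nitrogen binds the carbon with the methyl group. No bond is drawn as breaking. C5-C7, a triple bond in the alkyne, stands in the product as a bond of the new ring, and N4-N8 and N8-N1, drawn double in the azide, do so as well.

The product is a triazole: a five-membered ring of three nitrogens in a row and two carbons. The vinyl group stays on N4, the pyridine ring on C5 and the methyl group on C7, so the vinyl group and the pyridine ring stand on adjacent ring atoms. N8 and N1 carry no group in the product. The five labelled atoms are the whole of the reacting set; the vinyl group, the methyl group and the pyridine ring are attached to them and keep their own bonds as drawn.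

A bond's progress is the share made of its change in Wiberg bond order from end to end of the path; the energies, electronic, in the gas phase, at B3LYP-D3(BJ)/def2-SVP, count from the complex of the two partners. 21.8 kcal/mol up to the saddle point, -60.9 kcal/mol from end to end of the path. At the saddle point N4-C5 measures 2.27 Å (bond order 0.23) and N1-C7 measures 2.11 Å (bond order 0.32). The 204 steps of its class, computed alike, have a median of 22% for how far the two forming bonds have come at the saddle point, and eight of ten lie between 21% and 24%; here it is 22% on the mean: this step lies at that median. These steps split at their median reaction energy, -66.6 kcal/mol: the more downhill half has its saddle points at a median of 21%, the other half at 22%: within a point of each other: in this class the two halves do not part; this step is of the less downhill half. Three classes, computed alike and ordered by their median reaction energies, each with that median and, behind it, the median of how far the bonds have come at its saddle points: this step's own class, 204 steps: -66.6 kcal/mol, 22%; 407 steps of the kind a 1,3-dipolar cycloaddition of a nitrone to an alkene: -20.2 kcal/mol, 39%; 133 steps of the kind an uncatalysed transfer of two hydrogens from an alcohol to a carbonyl group: +6.0 kcal/mol, 51%. Within 2 points of the median of this step's class: there lie eight of ten or more of its steps, and so much a next step of the class has to allow for.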